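The bonds to make and break can be read straight from `CC/[CH:9]=[N+:3](/C)[O-:4].CO[C:5]#[C:8]C>>CC[C@H:9]1[N:3](C)[O:4][C:8](C)=[C:5]1OC`. Two bonds form, C9-C5 and O4-C8. As drawn, none breaks: C9-N3 drops to a single bond, and the triple bond C5-C8 ends as a double bond. In the nitrone, C9 carries an ethyl group and one hydrogen, N3 carries a methyl group and the formal plus charge, and O4 carries the formal minus charge. In the alkyne, a methoxy group stands on C5 and a methyl group on C8. C9 joins the methoxy-bearing carbon, and O4 joins the methyl-bearing carbon. The product is a neutral five-membered ring of N3, O4, C8, C5 and C9, with a double bond between C5 and C8.

The step drawn here, read from left to right, is a 1,3-dipolar cycloaddition of a nitrone to an alkyne.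

The saddle point and the minima on both sides were optimised at B3LYP-D3(BJ)/def2-SVP, in the gas phase. At that saddle point, the reacting atoms form a ring of five atoms. Every other level here is a single point on those structures. How high does the saddle point stand above the two starting molecules? How much energy separates the two sides? And how far do those numbers differ from one level to the next?

Unless something else is named, barriers are counted from the separated molecules and given in electronic energy, in the gas phase, at B3LYP-D3(BJ)/def2-SVP. The geometry's own level shows a barrier that comes to 9.6 kcal/mol above the separated molecules, in electronic energy at B3LYP-D3(BJ)/def2-SVP in the gas phase. For the two sides of the reaction, it has a reaction energy of -52.6 kcal/mol between the separate, relaxed molecules of the two sides, in electronic energy at B3LYP-D3(BJ)/def2-SVP in the gas phase.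

The first single point leaves out the dispersion term, and the calculation shows a barrier that comes to 17.0 kcal/mol above the separated molecules, in electronic energy at B3LYP/def2-SVP//B3LYP-D3(BJ)/def2-SVP in the gas phase. What does that term do to the barrier? At B3LYP-D3(BJ)/def2-SVP, in electronic energy, the D3(BJ) dispersion term lowers the barrier, counted from the separated molecules, by 7.4 kcal/mol. The same single point puts the two sides at a reaction energy of -44.4 kcal/mol between the separate, relaxed molecules of the two sides, in electronic energy at B3LYP/def2-SVP//B3LYP-D3(BJ)/def2-SVP in the gas phase.

What happens when the functional and the basis set change at once? Two further single points answer that, one after the other. The first of them, at ωB97M-V/def2-TZVP, shows a barrier that comes to 14.3 kcal/mol above the separated molecules, in electronic energy at ωB97M-V/def2-TZVP//B3LYP-D3(BJ)/def2-SVP in the gas phase. Going from B3LYP-D3(BJ)/def2-SVP to ωB97M-V/def2-TZVP//B3LYP-D3(BJ)/def2-SVP, in electronic energy in the gas phase, raises the barrier, counted from the separated molecules, by 4.7 kcal/mol. For the two sides, this single point has a reaction energy of -54.3 kcal/mol between the separate, relaxed molecules of the two sides, in electronic energy at ωB97M-V/def2-TZVP//B3LYP-D3(BJ)/def2-SVP in the gas phase.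

The second, at ωB97X-D/def2-TZVP, shows a barrier that comes to 17.0 kcal/mol above the separated molecules, in electronic energy at ωB97X-D/def2-TZVP//B3LYP-D3(BJ)/def2-SVP in the gas phase. Going from B3LYP-D3(BJ)/def2-SVP to ωB97X-D/def2-TZVP//B3LYP-D3(BJ)/def2-SVP, in electronic energy in the gas phase, raises the barrier, counted from the separated molecules, by 7.4 kcal/mol. The ring product stands in this last single point with a reaction energy of -51.1 kcal/mol between the separate, relaxed molecules of the two sides, in electronic energy at ωB97X-D/def2-TZVP//B3LYP-D3(BJ)/def2-SVP in the gas phase.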